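In `CC(C)([C:5](O)=[O:4])[CH:6]([NH2:1])[CH3:3]>>[H]/[N:1]=[CH:6]/C(C)(C)[C:5](O)([OH:4])[CH3:3]`, C6 carries the methyl carbon C3, the amino nitrogen N1 and one hydrogen, and it is bonded to a quaternary carbon with two methyl groups; the same quaternary carbon holds the carboxylic acid carbon C5, with its hydroxyl group and its carbonyl oxygen O4. Sorted by what happens to the bonds, this step stands with steps that start from one molecule, from a public data set, recomputed alike, in which likewise a carbon-carbon bond forms, a hydrogen-oxygen bond forms, a carbon-carbon bond breaks, a hydrogen-nitrogen bond breaks, a carbon-nitrogen single bond becomes a double bond and a carbon-oxygen double bond becomes a single bond. In the steps of one class the same bonds change and the same ones share an atom; the members have at most 10 non-hydrogen atoms. The reactant is a beta-amino acid, and N1 bears two hydrogens, H1 among them. C6-C3 breaks and C3-C5 forms, a new carbon-carbon bond from the methyl group to the former carboxyl carbon. N1-H1 breaks and O4-H1 forms, which places H1 on the former carbonyl oxygen. C5-O4 drops to a single bond, and C6-N1 rises to a double bond. At the transition state the reacting atoms form a ring of six atoms. The product is an imine joined to a geminal diol through the quaternary carbon: C6 now bears one hydrogen and the double bond to N1, N1 bears one hydrogen, and C5 bears C3 and two hydroxyl groups, one of them made up of O4 and H1. The geometries come from B3LYP-D3(BJ)/def2-SVP; the barriers, electronic energies in the gas phase, count from the minimum at the reactant end of the path. At B3LYP-D3(BJ)/def2-SVP this step's barrier is 74.8 kcal/mol, at ωB97M-V/def2-TZVP 79.3 kcal/mol: a move by +4.5 kcal/mol. For that change the class's median is +4.8 kcal/mol over 60 steps computed alike; eight of ten lie between +2.3 kcal/mol and +8.0 kcal/mol; this step lies inside that span. The barrier at B3LYP-D3(BJ)/def2-SVP with the class's median added came within 3.2 kcal/mol of the barrier at ωB97M-V/def2-TZVP in eight of ten or more of these steps: allow for as much on a next step of the class. For this step the sum of 74.8 kcal/mol and the median is 79.6 kcal/mol; the barrier at ωB97M-V/def2-TZVP is 79.3 kcal/mol, 0.3 kcal/mol away, within the allowance; without the median the distance is 4.5 kcal/mol. The 60 steps counted include this step.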